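The question: how high is the barrier of the step `[H]/N=[C:3](/N)[N:8](C)/[N:9]=[CH:6]/C>>[H]/N=[C:3](N)\[N+:9](=[CH:6]/C)[N-:8]C`, and how far does that number differ from level to level of theory?

In the reactant, C3 carries an amino group, a doubly bonded nitrogen with its hydrogen, and N8. N8 carries a methyl group and is joined to N9. N9 is joined by a double bond to C6, which carries a methyl group and a hydrogen. The reactant is drawn without formal charges.

In the product, C3 keeps its amino group and its doubly bonded nitrogen, but its third neighbour is now N9. N8 and N9 are still bonded to each other, and N8 still has its methyl group. N9 is drawn with a formal positive charge and N8 with a formal negative charge. C3-N9 forms and N8-C3 breaks in the same step, so C3 passes from one nitrogen to its neighbour.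

What does this passage cost at the saddle point? What separates the minima at the two ends of the path? And what does each of the four levels give for these two quantities?

The level is B3LYP-D3(BJ)/def2-SVP in the gas phase and the energies are given in electronic energy, unless something else is named; a barrier is counted from the minimum at the reactant end of the path. The saddle point and the minima on both sides were optimised at B3LYP-D3(BJ)/def2-SVP, and every other level here is a single point on those geometries.

The calculation finds a barrier in electronic energy above the minimum at the reactant end of the path at B3LYP-D3(BJ)/def2-SVP in the gas phase that comes to 68.8 kcal/mol. For the path as a whole there is a 30.8 kcal/mol reaction energy in electronic energy between the minima at the two ends of the path at B3LYP-D3(BJ)/def2-SVP in the gas phase.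

Next in line is the level that differs in the dispersion term alone, with a barrier in electronic energy above the minimum at the reactant end of the path at B3LYP/def2-SVP//B3LYP-D3(BJ)/def2-SVP in the gas phase that comes to 68.5 kcal/mol. Its single points also give a 32.1 kcal/mol reaction energy in electronic energy between the minima at the two ends of the path at B3LYP/def2-SVP//B3LYP-D3(BJ)/def2-SVP in the gas phase. At B3LYP-D3(BJ)/def2-SVP, in electronic energy, the D3(BJ) dispersion term moves the barrier, counted from the minimum at the reactant end of the path, by 0.3 kcal/mol, which counts as about the same.

Two single points remain, each with another functional and another basis set. The first of them returns a barrier in electronic energy above the minimum at the reactant end of the path at M06-2X/def2-TZVP//B3LYP-D3(BJ)/def2-SVP in the gas phase that comes to 68.2 kcal/mol. Beside it stands a 32.5 kcal/mol reaction energy in electronic energy between the minima at the two ends of the path at M06-2X/def2-TZVP//B3LYP-D3(BJ)/def2-SVP in the gas phase. Going from B3LYP-D3(BJ)/def2-SVP to M06-2X/def2-TZVP//B3LYP-D3(BJ)/def2-SVP, in electronic energy in the gas phase, moves the barrier, counted from the minimum at the reactant end of the path, by 0.6 kcal/mol, which counts as about the same.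

The remaining level returns a barrier in electronic energy above the minimum at the reactant end of the path at ωB97M-V/def2-TZVP//B3LYP-D3(BJ)/def2-SVP in the gas phase that comes to 67.7 kcal/mol. Its value for the path as a whole is a 33.0 kcal/mol reaction energy in electronic energy between the minima at the two ends of the path at ωB97M-V/def2-TZVP//B3LYP-D3(BJ)/def2-SVP in the gas phase.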